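`CC/[CH:6]=[N+:9](/C)[CH2-:3].C[C:4]#[C:1]C(F)(F)F`

The bonds to be made are C6-C4 and C3-C1, and the reaction as drawn is `CC/[CH:6]=[N+:9](/C)[CH2-:3].C[C:4]#[C:1]C(F)(F)F>>CC[C@@H:6]1[N:9](C)[CH2:3][C:1](C(F)(F)F)=[C:4]1C`. As drawn, from left to right, this step is a 1,3-dipolar cycloaddition of an azomethine ylide to an alkyne. One partner, `CC/[CH:6]=[N+:9](/C)[CH2-:3]`, is a chain of three atoms, C6, N9 and C3. N9 carries a formal positive charge and a methyl group, and a double bond joins it to C6. C6 bears an ethyl group and one hydrogen. C3 is a methylene end with a formal negative charge. The other partner, `C[C:4]#[C:1]C(F)(F)F`, is an unsymmetrical internal alkyne with the triple bond C4-C1: C4, the partner of C6, bears a methyl group, and C1, the partner of C3, bears a trifluoromethyl group. C6-N9 drops to a single bond, and the triple bond C4-C1 drops to a double bond. The product `CC[C@H:6]1[C:4](C)=[C:1](C(F)(F)F)[CH2:3][N:9]1C` holds a new five-membered ring of C6, N9, C3, C1 and C4, with both formal charges gone: N9 is now a neutral tertiary amine nitrogen, and C6 is a stereocentre. Geometries from B3LYP-D3(BJ)/def2-SVP; on them electronic energies in the gas phase, barriers from the complex of the two partners. At B3LYP-D3(BJ)/def2-SVP this step's barrier is 1.2 kcal/mol, at B3LYP-D3(BJ)/def2-TZVP 1.5 kcal/mol: a move by +0.3 kcal/mol. The median move among 37 steps of its class computed alike is +0.7 kcal/mol; eight of ten of those steps lie between +0.2 kcal/mol and +1.1 kcal/mol: this step lies inside that span. The class's median added to the barrier at B3LYP-D3(BJ)/def2-SVP estimates the barrier at B3LYP-D3(BJ)/def2-TZVP for a next step computed alike, 0.5 kcal/mol being the allowance: in the class itself that held for eight of ten or more of the steps. Left as it stands, this step's 1.2 kcal/mol at B3LYP-D3(BJ)/def2-SVP lies 0.3 kcal/mol from its barrier at B3LYP-D3(BJ)/def2-TZVP; the sum comes to 1.9 kcal/mol with the median, 0.4 kcal/mol away: within the allowance; for this one step adding the median widens the miss. This step is itself among the 37 steps counted.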